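In `COC[C@H:9]([CH3:4])[O:3][C:2](C)=[O:7]` the stereocentre C9 carries the ester oxygen O3, the methyl carbon C4 and a methoxymethyl group. O3 is bonded to the carbonyl carbon C2, which also bears a methyl group and the carbonyl oxygen O7. H4 is one of the three hydrogens on C4. The step as drawn is `COC[C@H:9]([CH3:4])[O:3][C:2](C)=[O:7]>>COC[CH:9]=[CH2:4].C[C:2](=[O:3])[OH:7]`.

The step drawn here, read from left to right, is an ester pyrolysis (syn elimination of an acid from a carboxylic or carbonic ester).

H4 moves from C4 to O7: H4-O7 forms, H4-C4 breaks and C9-O3 breaks. C4-C9 rises to a double bond, O3-C2 gains double-bond character and C2-O7 drops to a single bond. At the transition state the reacting atoms form a ring of six atoms. C4 and C9 end up as the alkene carbons of `C=CCOC`, and C2, O3 and O7 end up in `CC(=O)O`.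

The forecaster reasoned that partial positive charge would build on C9 in the transition state. It expected the alkyl substituent on C9 to stabilise that charge. The ether oxygen of the methoxymethyl group should disfavour it slightly and raise the barrier a little. The forecaster judged that the carbon-hydrogen bond had no strong activation, and it expected a barrier typical of such eliminations. For the energy balance, the forecaster reasoned that a carbon-oxygen bond and a carbon-hydrogen bond would be traded for a carbon-carbon double bond and an oxygen-hydrogen bond. It expected that exchange to cost energy, and it thought the terminal alkene would make the step slightly less favourable than an internal one would.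

Unless something else is named, an energy here is an electronic energy at ωB97M-V/def2-TZVP on geometries from B3LYP-D3(BJ)/def2-SVP in the gas phase, and a barrier is counted from the reactant at its lowest located minimum.

The step has a barrier in electronic energy above the reactant at its lowest located minimum at ωB97M-V/def2-TZVP//B3LYP-D3(BJ)/def2-SVP in the gas phase that comes to 52.4 kcal/mol. The blind forecast of 43.0 kcal/mol for the barrier in electronic energy above the reactant at its lowest located minimum at ωB97M-V/def2-TZVP//B3LYP-D3(BJ)/def2-SVP in the gas phase came out 9.4 kcal/mol too low.

The path itself begins at a minimum of its own. Counting from there, the calculation arrives at a barrier in electronic energy above the minimum at the reactant end of the path at ωB97M-V/def2-TZVP//B3LYP-D3(BJ)/def2-SVP in the gas phase that comes to 48.9 kcal/mol.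

Next comes the level of theory, with the structures left as they are. On the geometries optimised at B3LYP-D3(BJ)/def2-SVP, the saddle point's and those of the minima on both sides, the barrier in electronic energy above the reactant at its lowest located minimum in the gas phase comes to 48.0 kcal/mol at B3LYP-D3(BJ)/def2-SVP, 50.5 kcal/mol at B3LYP-D3(BJ)/6-31G(d), 46.9 kcal/mol at B3LYP-D3(BJ)/def2-TZVP, 52.1 kcal/mol at ωB97X-D/def2-TZVP and 52.4 kcal/mol at ωB97M-V/def2-TZVP. Each shift is taken against the level of the geometries. Going from B3LYP-D3(BJ)/def2-SVP to B3LYP-D3(BJ)/6-31G(d)//B3LYP-D3(BJ)/def2-SVP, in electronic energy in the gas phase, raises the barrier, counted from the reactant at its lowest located minimum, by 2.5 kcal/mol. Staying with the same functional, going from B3LYP-D3(BJ)/def2-SVP to B3LYP-D3(BJ)/def2-TZVP//B3LYP-D3(BJ)/def2-SVP, in electronic energy in the gas phase, lowers the barrier, counted from the reactant at its lowest located minimum, by 1.1 kcal/mol. With functional and basis set both changed, going from B3LYP-D3(BJ)/def2-SVP to ωB97X-D/def2-TZVP//B3LYP-D3(BJ)/def2-SVP, in electronic energy in the gas phase, raises the barrier, counted from the reactant at its lowest located minimum, by 4.1 kcal/mol.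

The path ends at the products. Its two ends have a reaction energy of 13.6 kcal/mol in electronic energy between the minima at the two ends of the path at ωB97M-V/def2-TZVP//B3LYP-D3(BJ)/def2-SVP in the gas phase. The geometry's own level gives a reaction energy of 15.1 kcal/mol in electronic energy between the minima at the two ends of the path at B3LYP-D3(BJ)/def2-SVP in the gas phase. Separating the molecules gives a reaction energy of 21.0 kcal/mol in electronic energy between the separate, relaxed molecules of the two sides at ωB97M-V/def2-TZVP//B3LYP-D3(BJ)/def2-SVP in the gas phase. The blind forecast of 13.0 kcal/mol for the reaction energy in electronic energy between the separate, relaxed molecules of the two sides at ωB97M-V/def2-TZVP//B3LYP-D3(BJ)/def2-SVP in the gas phase came out 8.0 kcal/mol too low.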